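A methyl group on nitrogen, a methyl group on one alkyne carbon and a bromine atom on the other alkyne carbon stand at or beside the reacting atoms of `C[N+:5](=[CH2:2])[CH2-:1].C[C:6]#[C:9]Br>>C[N:5]1[CH2:2][C:6](C)=[C:9](Br)[CH2:1]1`. The step drawn here, read from left to right, is a 1,3-dipolar cycloaddition of an azomethine ylide to an alkyne.

What does the ylide bring to the step? In the drawing, N5 carries a methyl group and the formal positive charge. It is joined to C2 by a double bond and to C1 by a single bond, and C1 carries the formal negative charge. C1 and C2 are both methylene ends, each with two hydrogens, and these two ends are the carbons of the ylide that react.

What does the alkyne bring? Its carbons C6 and C9 are joined by a triple bond. C6 bears the methyl group and C9 bears the bromine atom, and neither carbon carries a hydrogen.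

Which atoms become joined? The labels pair them: C2-C6 forms and C1-C9 forms. Two carbon-carbon bonds form, and nothing breaks as drawn. The methylene carbon C2 thus becomes bonded to the carbon with the methyl group, and the methylene carbon C1 to the carbon with the bromine atom.

What becomes of the multiple bonds? C2-N5 drops to a single bond, and C6-C9 goes from a triple bond to a double bond.

What is new in the product? It holds a ring of five atoms, with N5 as a neutral ring nitrogen and with no formal charge left on C1. C1 and C2 are now ring methylene groups, and the ring's double bond carries the methyl group on C6 and the bromine atom on C9.

Geometries from B3LYP-D3(BJ)/def2-SVP; on them electronic energies in the gas phase, barriers from the complex of the two partners. Counted from the separated molecules this step's barrier at B3LYP-D3(BJ)/def2-SVP is negative, -1.8 kcal/mol: the two first bind to a complex 5.3 kcal/mol below them, and the saddle point still lies below where they started; so the barriers here count from that complex. The depth of the complex is no sharp number here: in a double-zeta basis close partners borrow each other's basis functions, and that lowers both the complex and the transition state by a few kcal/mol against the separated molecules.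

This step's barrier is 3.5 kcal/mol at B3LYP-D3(BJ)/def2-SVP and 4.2 kcal/mol at ωB97M-V/def2-TZVP: it moves by +0.7 kcal/mol. That move has a median of +1.1 kcal/mol in its class (137 steps computed alike) and runs from 0.0 kcal/mol to +1.7 kcal/mol in eight of ten: this step lies inside that span. For a next step of this class computed alike: add the class's median to the barrier at B3LYP-D3(BJ)/def2-SVP and allow for 1.1 kcal/mol: in eight of ten or more of these steps the sum lay that near the barrier at ωB97M-V/def2-TZVP. For this step the sum is 4.6 kcal/mol and the barrier at ωB97M-V/def2-TZVP 4.2 kcal/mol: 0.4 kcal/mol apart, within the allowance; with nothing added the two barriers lie 0.7 kcal/mol apart; this step is itself among the 137 steps counted.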